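In `C[N:6]([CH2:8][CH:7]=[CH2:2])[C:9](c1ccc(F)cc1)=[CH2:5]>>C/[N:6]=[C:9](\c1ccc(F)cc1)[CH2:5][CH2:2][CH:7]=[CH2:8]`, the nitrogen N6 of the starting amine carries three groups: a methyl group, an allyl chain attached through C8, and a vinyl unit attached through C9. C9 also bears the para-fluorophenyl ring, and its double bond ends in the methylene C5. The allyl chain runs from C8 through C7 to the methylene end C2, with its double bond between C7 and C2. Reading across the arrow, C5-C2 forms and N6-C8 breaks. C9-N6 rises to a double bond, C8-C7 rises to a double bond, C5-C9 drops to a single bond and C7-C2 drops to a single bond. The methyl group stays on N6, and the fluorinated ring stays on C9. At the transition state, the reacting atoms C5, C9, N6, C8, C7 and C2 form a ring of six atoms, a chair. The step drawn here, read from left to right, is a Claisen-type [3,3]-sigmatropic rearrangement of an allyl vinyl or allyl aryl ether, sulfide or amine.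

How high is the saddle point above the amine? What happens to that number when the kind of energy changes, and what does the choice of standard state do to it? What follows is electronic energy at ωB97M-V/def2-TZVP on geometries from B3LYP-D3(BJ)/def2-SVP in the gas phase, with each barrier counted from the reactant at its lowest located minimum, wherever nothing else is named. For the bare electronic energy, the calculation gives a barrier of 41.4 kcal/mol at ωB97M-V/def2-TZVP//B3LYP-D3(BJ)/def2-SVP in the gas phase, in electronic energy, above the reactant at its lowest located minimum. Zero-point energy enters first, and the step then has a barrier of 39.9 kcal/mol at ωB97M-V/def2-TZVP//B3LYP-D3(BJ)/def2-SVP in the gas phase, in electronic energy with zero-point energy, above the reactant at its lowest located minimum. The enthalpy of activation is the enthalpy difference between the transition state and the reactant, which brings the thermal energy of motion and the pressure-volume term to the electronic and zero-point energy. With enthalpy as the measure, the same saddle point stands at a barrier of 39.6 kcal/mol at ωB97M-V/def2-TZVP//B3LYP-D3(BJ)/def2-SVP in the gas phase, in enthalpy, above the reactant at its lowest located minimum. Free energy comes next, in its harmonic form, with a barrier of 40.9 kcal/mol at ωB97M-V/def2-TZVP//B3LYP-D3(BJ)/def2-SVP in the gas phase, in free energy (harmonic, 1 atm), above the reactant at its lowest located minimum. Treating the low modes after Grimme brings a barrier of 40.4 kcal/mol at ωB97M-V/def2-TZVP//B3LYP-D3(BJ)/def2-SVP in the gas phase, in free energy (low modes after Grimme, 1 atm), above the reactant at its lowest located minimum. The standard state is the final choice, and the harmonic treatment then has a barrier of 40.9 kcal/mol at ωB97M-V/def2-TZVP//B3LYP-D3(BJ)/def2-SVP in the gas phase, in free energy (harmonic, 1 M), above the reactant at its lowest located minimum. With the low modes after Grimme, the same choice brings a barrier of 40.4 kcal/mol at ωB97M-V/def2-TZVP//B3LYP-D3(BJ)/def2-SVP in the gas phase, in free energy (low modes after Grimme, 1 M), above the reactant at its lowest located minimum.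

Where does the path lead once the saddle point is passed? The step has a reaction energy of -9.3 kcal/mol at ωB97M-V/def2-TZVP//B3LYP-D3(BJ)/def2-SVP in the gas phase, in electronic energy, between the minima at the two ends of the path. The same two minima have a reaction energy of -7.4 kcal/mol at B3LYP-D3(BJ)/def2-SVP in the gas phase, in electronic energy, between the minima at the two ends of the path.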